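Which bonds have to be made and broken in `CO[C:8]1=[N:9][C@@H:1](c2ccncc2)[CH2:7]1>>CO[C:8](/[N:9]=[CH:1]\c1ccncc1)=[CH2:7]`? C7-C1 breaks. C7-C8 rises to a double bond. N9-C1 rises to a double bond. C8-N9 drops to a single bond. No new pair of atoms is joined: C7-C8, N9-C1 and C8-N9 are all present in the reactant, and the one connection lost is C7-C1.

What does the reactant look like? It is a ring of four atoms, running C1, C7, C8, N9 and back to C1. C8 carries a methoxy group and is doubly bonded to N9. C7 is a methylene carbon joined to C8 and C1. C1 carries one hydrogen and an outer ring, and it is a stereocentre. That outer ring has six atoms, one of them a nitrogen, and it is attached through the carbon opposite this nitrogen.

What is left once the ring is open? Cutting C7-C1 leaves an open chain of the same four atoms, in the order C7, C8, N9, C1. Its two ends are double bonds, C7-C8 and N9-C1, joined through the single bond C8-N9. C7 is a terminal methylene group. C1 still has its hydrogen and the outer ring, and it is a stereocentre no longer. As drawn, the outer ring and C8 stand on the same side of N9-C1.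

Does anything shift besides these bonds? No hydrogen changes its carbon, the methoxy group stays on C8, and neither structure bears a formal charge. One molecule gives one molecule with the same atoms. The four atoms hold one double bond in the reactant and two in the product.

How high is the saddle point between the ring and the open chain?

No structure was relaxed in a solvent: each number there rests on single points at the gas-phase geometries and is set against the gas phase; energies are electronic, at B3LYP-D3(BJ)/def2-SVP, the barrier counted from the minimum at the reactant end of the path; 0.5 kcal/mol or less counts as about the same. The calculation finds a barrier of 36.6 kcal/mol in the gas phase for this ring opening. In acetonitrile the conductor-like model raises the barrier by 0.3 kcal/mol and SMD raises it by 1.3 kcal/mol: the first counts as about the same as in the gas phase. In toluene the conductor-like model raises the barrier by 0.1 kcal/mol and SMD raises it by 1.2 kcal/mol: the first counts as about the same as in the gas phase. Between the two solvents in the conductor-like model the barrier differs by 0.2 kcal/mol, which counts as about the same.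

Where in the drawn structures does the change sit?

By charge is meant the IAO charge. The labelled atoms as drawn are C1 with its outer ring, the methylene carbon C7, C8 with its methoxy group, and the nitrogen N9; at them C7-C1 breaks, C7-C8 and N9-C1 rise to double bonds, and C8-N9 drops to a single bond. Signs aside, the labelled atoms bear about as much charge at the transition state as at the reactant end of the path. In every 100 steps computed alike whose labelled atoms bear about as much charge, signs aside, at the transition state, acetonitrile in the conductor-like model lowers the barrier in 51, raises it in 16 and leaves it about the same in 33: this step belongs to the 33 with about the same barrier; in SMD acetonitrile raises this step's barrier.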